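Start with what sits on the reacting atoms, and read it off the reaction as drawn: `[CH2:6]=[S+:4][O-:3].CC(C)C(=O)[CH:8]=[CH2:5]>>CC(C)C(=O)[C@@H:8]1[CH2:6][S:4][O:3][CH2:5]1`. As drawn, from left to right, this step is a 1,3-dipolar cycloaddition of a sulfine (a thiocarbonyl oxide) to an alkene.

What do you see in the first molecule? C6 is a bare methylene end, with two hydrogens beside its double bond to S4. S4 carries the formal positive charge, and O3, bonded to S4, carries the formal negative charge. Neither sulfur nor oxygen bears a substituent. And the second molecule? It is isopropyl vinyl ketone. C5 is the terminal methylene end of the alkene, with two hydrogens. C8, the other alkene carbon, bears one hydrogen and the carbonyl carbon, and the isopropyl group stands on the far side of that carbonyl. Of the four atoms that take part in the new bonds, C8 is the one that carries a carbon substituent.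

Which bonds have to change? Two bonds form. C6-C8 joins the methylene carbon of the first molecule to the alkene carbon that bears the ketone, and O3-C5 joins the oxygen to the methylene end of the alkene. C6-S4 drops to a single bond, and C8-C5 drops to a single bond.

What do you have at the end? A neutral, saturated ring of five atoms, in which sulfur and oxygen stand side by side and C8 is a stereocentre bearing the isopropyl ketone group and one hydrogen.

And the saddle point? The calculation has an endo transition state, with the ketone's carbonyl group s-cis to the reacting C8-C5 double bond and the reacting atoms in a ring of five atoms.

On geometries from B3LYP-D3(BJ)/def2-SVP throughout: electronic energies in the gas phase, with barriers from the separated molecules. -7.9 kcal/mol: by so much this step's barrier moves from B3LYP/def2-SVP, 12.5 kcal/mol, to B3LYP-D3(BJ)/def2-SVP, 4.6 kcal/mol. In its class, 423 steps computed alike, the same change comes to -10.3 kcal/mol in the median and to between -12.4 kcal/mol and -8.1 kcal/mol in eight of ten: this step lies over the upper end of that span. What to allow for on a next step of this class computed alike: 2.2 kcal/mol around the barrier at B3LYP/def2-SVP with the class's median added, as in eight of ten or more of these steps. Held against this step: the sum, 2.2 kcal/mol, lies 2.4 kcal/mol from the barrier at B3LYP-D3(BJ)/def2-SVP, 4.6 kcal/mol: outside the allowance. Oxidised sulfur needs a larger basis than def2-SVP. B3LYP-D3(BJ)/def2-SVP puts this step's barrier too low: on the same geometries ωB97M-V/def2-TZVP gives 15.7 kcal/mol.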